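`FC(F)(F)[C:4]#[N+:6][O-:2].COC[CH:1]=[CH2:9]`

Look at the ring of five atoms in which the bonds change at the saddle point: O2, N6, C4, C9 and C1. Three of them come from `FC(F)(F)[C:4]#[N+:6][O-:2]`, where O2 carries the negative formal charge, N6 the positive one, and C4 holds the trifluoromethyl group. The other two come from `COC[CH:1]=[CH2:9]`, where C1 is the alkene carbon that bears the methoxymethyl group and C9 is the methylene end.

What has to happen? Read it off the product, `COC[C@@H:1]1[O:2][N:6]=[C:4](C(F)(F)F)[CH2:9]1`. C4-C9 forms and O2-C1 forms, two new bonds in the same step. C9-C1 drops to a single bond. The drawn triple bond of C4 and N6 appears in the product as a double bond. The ring of the drawn product has five members, and the methoxymethyl group stands on the carbon next to oxygen.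

Now you can ask the questions that the drawing leaves open. How high is the barrier? And how does that number depend on the level at which you ask for it? Here is what you must keep in mind: the saddle point and the minima on both sides were optimised at B3LYP-D3(BJ)/def2-SVP, and every other level is a single point on those geometries. One convention before any energy: barriers are counted from the separated molecules; unless something else is named they are given in electronic energy, in the gas phase, at B3LYP-D3(BJ)/def2-SVP.

Start with the geometry's own level, where the climb to the saddle point is a barrier in electronic energy above the separated molecules at B3LYP-D3(BJ)/def2-SVP in the gas phase that comes to 6.2 kcal/mol. What is released on the way to the product? The optimised minima yield a -51.6 kcal/mol reaction energy in electronic energy between the separate, relaxed molecules of the two sides at B3LYP-D3(BJ)/def2-SVP in the gas phase.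

Next, keep the name of the functional and exchange the basis set. You then find a barrier in electronic energy above the separated molecules at B3LYP-D3(BJ)/6-31G(d)//B3LYP-D3(BJ)/def2-SVP in the gas phase that comes to 3.8 kcal/mol. Which way is the shift? Set against B3LYP-D3(BJ)/def2-SVP, B3LYP-D3(BJ)/6-31G(d)//B3LYP-D3(BJ)/def2-SVP lowers the barrier, counted from the separated molecules, by 2.4 kcal/mol, both in electronic energy in the gas phase. For the whole step this level gives a -56.1 kcal/mol reaction energy in electronic energy between the separate, relaxed molecules of the two sides at B3LYP-D3(BJ)/6-31G(d)//B3LYP-D3(BJ)/def2-SVP in the gas phase.

Then comes the third level, new in both parts of its name. The single points there lead to a barrier in electronic energy above the separated molecules at ωB97M-V/def2-TZVP//B3LYP-D3(BJ)/def2-SVP in the gas phase that comes to 10.7 kcal/mol. Alongside it stands a -58.0 kcal/mol reaction energy in electronic energy between the separate, relaxed molecules of the two sides at ωB97M-V/def2-TZVP//B3LYP-D3(BJ)/def2-SVP in the gas phase. And the shift in the barrier? Set against B3LYP-D3(BJ)/def2-SVP, ωB97M-V/def2-TZVP//B3LYP-D3(BJ)/def2-SVP raises the barrier, counted from the separated molecules, by 4.5 kcal/mol, both in electronic energy in the gas phase.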